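`N#Cc1cccc([C:1]#[N+:8][O-:2])c1.C[C:7]#[CH:5]>>C[c:7]1[o:2][n:8][c:1](-c2cccc(C#N)c2)[cH:5]1`

`N#Cc1cccc([C:1]#[N+:8][O-:2])c1.CO[C:7]#[CH:5]>>CO[c:7]1[o:2][n:8][c:1](-c2cccc(C#N)c2)[cH:5]1`

The two reactions shown share their class: either one, taken from left to right as drawn, is a 1,3-dipolar cycloaddition of a nitrile oxide to an alkyne.

Same in the methyl member and the methoxy member: the left-hand nitrile oxide, with the chain C1, N8, O2 on a benzene ring that has a cyano group meta to C1. C1 is triple-bonded to N8, N8 carries the positive formal charge and O2 the negative one. The other left-hand molecule is an alkyne, C5 triple-bonded to C7, with a hydrogen on C5. The right-hand side of each reaction is one molecule, an isoxazole: a five-membered ring running O2, N8, C1, C5, C7 and back to O2, with the aryl ring on C1. Two bonds are new on the right in both members: C1-C5 and O2-C7. No bond between labelled atoms is gone outright. C1-N8 is a triple bond on the left and a double bond on the right, C5-C7 likewise, and the formal charges on N8 and O2 are gone. The one group that changes sits on C7, on both sides. In the methyl member it is a methyl group, joined to C7 through its carbon; in the methoxy member it is a methoxy group, joined to C7 through its oxygen. C7 is one end of the new bond O2-C7 and one end of C5-C7, so the group stands directly on an atom whose bonds change. On the right, that atom is the ring neighbour of O2 and C5.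

Lower means more negative or less positive, and a lower member is named only where the two differ by more than 1.0 kcal/mol; a reaction energy is, for both members, the difference between the separate, relaxed molecules of the two sides, left-hand side subtracted from right-hand side; structures are not part of the comparison: reactants and products are those optimised at B3LYP-D3(BJ)/def2-SVP for both levels; only the level changes; the reaction energies stay electronic and in the gas phase.

The reaction energies at M06-2X/def2-TZVP are -82.5 kcal/mol (the methyl member) and -91.4 kcal/mol (the methoxy member): a difference of 8.9 kcal/mol, and the methoxy member lies lower.

Taken at ωB97M-V/def2-TZVP, the reaction energy is -87.3 kcal/mol in the methyl member's case and -96.6 kcal/mol in the methoxy member's, so that the methoxy member lies 9.3 kcal/mol lower.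

Subtracting the methyl member's reaction energy from the methoxy member's gives the energy of a formal exchange: the methoxy member's reaction forwards, the methyl member's backwards.

From M06-2X/def2-TZVP to ωB97M-V/def2-TZVP, -4.8 kcal/mol is the shift of the methyl member's reaction energy and -5.2 kcal/mol that of the methoxy member's; the difference reads -8.9 kcal/mol at M06-2X/def2-TZVP and -9.3 kcal/mol at ωB97M-V/def2-TZVP and so changes by 0.4 kcal/mol.

From 172 reactions of this class 245 pairs were formed and counted: this change of level shifts a reaction energy by 4.9 kcal/mol and the difference within a pair by 0.2 kcal/mol, median sizes; in eight pairs out of ten the difference changes by at most 0.6 kcal/mol; for the 154 pairs that can be ranked at M06-2X/def2-TZVP, the ranking at ωB97M-V/def2-TZVP is the same in 141, reversed in none and too close to call in 13; the pairs counted for the class include this pair.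

Looking ahead to the next pair of this class, the difference at M06-2X/def2-TZVP is kept as the estimate at ωB97M-V/def2-TZVP, with 0.6 kcal/mol either way covering eight cases out of ten; the lower member stays the lower in 141 of 154 pairs that can be ranked; one reaction energy alone shifts by 4.9 kcal/mol in the median, at least double the 0.2 kcal/mol of a difference; whether either level is right in itself, these counts do not say.

In this pair the difference changes by 0.4 kcal/mol, within the rule's 0.6 kcal/mol; the methoxy member stays the lower member, at M06-2X/def2-TZVP and at ωB97M-V/def2-TZVP.

How often such an estimate holds was counted on some computed cases of the class; for further cases it may hold less often.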